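`CO[C:4]([CH:7]=[CH2:9])=[CH2:2].COC(=O)[C:1]#[C:6]C`

How far does the barrier of the step below differ from one level of theory to another, with the geometries optimised at a single level?

The ring in which the bonds change holds six atoms at the saddle point, C1, C6, C2, C4, C7 and C9, in the reaction `CO[C:4]([CH:7]=[CH2:9])=[CH2:2].COC(=O)[C:1]#[C:6]C>>COC(=O)[C:1]1=[C:6](C)[CH2:2][C:4](OC)=[CH:7][CH2:9]1`. On the left stand an open chain of four carbons, C2, C4, C7 and C9, with two double bonds and a methoxy group on C4, and an alkyne whose carbons C1 and C6 bear the ester group and a methyl group. Two bonds form, C9-C1 and C2-C6, and they close the ring of the product. In the same step C4-C2 drops to a single bond, C9-C7 drops to a single bond, and C7-C4 rises to a double bond. C1-C6, a triple bond on the left, stands as a double bond on the right.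

As drawn, from left to right, this step is a Diels-Alder reaction with an alkyne as the dienophile. Turning an acyl group about its bond to the alkyne carbon can give more than one saddle point, and only one of them is given here, so its barrier is not shown to be the lowest; in a check of twelve reactions of ester and ketone alkynes (b3lyp-d3bj with def2-svp, three starts each, one group turned) two or three were found, the next about as high as the lowest on ten.

The saddle point and the minima on both sides were optimised at B3LYP-D3(BJ)/def2-SVP in gas phase, and B3LYP-D3(BJ)/6-31G(d) and PBE0-D3(BJ)/def2-SVP are single-point levels on those geometries. Throughout, the level is B3LYP-D3(BJ)/def2-SVP in the gas phase, the energies are given in electronic energy and a barrier is counted from the separated molecules, unless something else is named. Two questions are open. What happens to the barrier when the basis set is exchanged and the functional kept? And what happens to it when the functional is exchanged and the basis set kept?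

For the basis set, in electronic energy in the gas phase, the change from B3LYP-D3(BJ)/def2-SVP to B3LYP-D3(BJ)/6-31G(d)//B3LYP-D3(BJ)/def2-SVP lowers the barrier, counted from the separated molecules, by 1.3 kcal/mol. For the functional, in electronic energy in the gas phase, the change from B3LYP-D3(BJ)/def2-SVP to PBE0-D3(BJ)/def2-SVP//B3LYP-D3(BJ)/def2-SVP moves the barrier, counted from the separated molecules, by 1.0 kcal/mol: the two values count as about the same. As for the barriers themselves, with the saddle point and the minima on both sides kept as optimised at B3LYP-D3(BJ)/def2-SVP, the barrier in electronic energy above the separated molecules in the gas phase comes to 17.9 kcal/mol at B3LYP-D3(BJ)/def2-SVP, 16.6 kcal/mol at B3LYP-D3(BJ)/6-31G(d) and 16.9 kcal/mol at PBE0-D3(BJ)/def2-SVP.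

A further question concerns the two sides of the step: what energy lies between the reactants and `COC(=O)C1=C(C)CC(OC)=CC1`? The calculation assigns the step a -67.1 kcal/mol reaction energy at B3LYP-D3(BJ)/def2-SVP in the gas phase, in electronic energy, between the separate, relaxed molecules of the two sides. Next stands a -67.2 kcal/mol reaction energy at B3LYP-D3(BJ)/6-31G(d)//B3LYP-D3(BJ)/def2-SVP in the gas phase, in electronic energy, between the separate, relaxed molecules of the two sides. Then comes a -77.2 kcal/mol reaction energy at PBE0-D3(BJ)/def2-SVP//B3LYP-D3(BJ)/def2-SVP in the gas phase, in electronic energy, between the separate, relaxed molecules of the two sides.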